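In `CO[CH:6]=[C:9]=O.BrC=[C:2]=[O:5]>>CO[C@H:6]1[C:9](=O)[O:5]/[C:2]1=C\Br` the bonds to be made are C6-C2 and C9-O5, and the bonds to be reduced in order are C6-C9 and C2-O5. As drawn, from left to right, this step is a [2+2] cycloaddition of two ketenes to a 4-alkylidene beta-lactone (the diketene type). One reactant is methoxyketene, `CO[CH:6]=[C:9]=O`. Its C6 is the ketene end, which bears a methoxy group and a hydrogen, and C9, doubly bonded to C6, carries the ketene oxygen, an atom without a label. The other reactant is bromoketene, `BrC=[C:2]=[O:5]`. Here the ketene end bears a bromine and a hydrogen and has no label; C2 is the carbon next to it, and O5 is the oxygen doubly bonded to C2. As drawn, both reactants are neutral, and the product is an adduct of one molecule of each. The new bond C6-C2 joins the ketene end of the methoxyketene to the carbonyl carbon of the bromoketene. The new bond C9-O5 joins the carbonyl carbon of the methoxyketene to the oxygen of the bromoketene. C6-C9 drops to a single bond, and C2-O5 drops to a single bond. The oxygen on C9 keeps its double bond, and so does the link from C2 to the bromine-bearing carbon. The product, `CO[C@H:6]1[C:9](=O)[O:5]/[C:2]1=C\Br`, has a new four-membered ring made up of C6, C9, O5 and C2. In this ring C6 bears the methoxy group and a hydrogen and is drawn as a stereocentre, C9 is a carbonyl carbon bonded to the ring oxygen O5, and C2 carries the exocyclic double bond to the bromine-bearing carbon. Counted from the separated molecules: electronic energies, gas phase, geometries from B3LYP-D3(BJ)/def2-SVP throughout. This step's barrier is 13.1 kcal/mol at B3LYP/def2-SVP and 7.6 kcal/mol at B3LYP-D3(BJ)/def2-SVP: it moves by -5.5 kcal/mol. For that change the class's median is -6.1 kcal/mol over 266 steps computed alike; eight of ten lie between -7.6 kcal/mol and -4.8 kcal/mol; this step lies inside that span. What to allow for on a next step of this class computed alike: 1.5 kcal/mol around the barrier at B3LYP/def2-SVP with the class's median added, as in eight of ten or more of these steps. Held against this step: the sum, 7.0 kcal/mol, lies 0.6 kcal/mol from the barrier at B3LYP-D3(BJ)/def2-SVP, 7.6 kcal/mol: inside the allowance.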